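Student: In `NNON`, how does a hydrogen molecule come off two nitrogens that are not even bonded to each other, and how high is the climb?

Start with what the drawing shows. The labelled reactant is `N[NH:5][O:8][NH2:1]`. The oxygen O8 sits between two nitrogens, N5 and N1. N5 carries the hydrogen H5 and, on its other side, a terminal amino group. N1 is itself the nitrogen of an amino group at the end of the chain, and H1 is one of its hydrogens. Three bonds change as drawn: N5-H5 breaks, N1-H1 breaks, and H5-H1 forms. The atoms H1, N1, O8, N5 and H5 make up a ring of five atoms at the transition state. The products are `[H][H]` and `[NH-:1][O:8][N:5]=[NH2+]`; in the second, the former amino nitrogen next to N5 is drawn with a double bond to N5 and a positive formal charge, and N1 is drawn with a negative formal charge.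

What would one expect from that alone? The forecaster reasoned that a product with separated opposite charges and no surroundings to steady them should lie well above the reactant, so the transition state should be late. The forecaster argued that the two hydrogens would play complementary parts, H5 leaving like a proton and H1 like a hydride, but had the parts backwards: the drawn product, with N1 negative, makes H1 formally the proton and H5 the hydride. On that mistaken premise, it thought that hydride-like loss from N1 should be the harder part, so N1-H1 was expected to change before H5-H1. The forecaster pictured everything else following in one continuous motion, so the path would run in one stage. With a poor hydride source and a charge-separated outcome, the forecaster expected a demanding barrier.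

Now walk along the path. Two conventions come in here: what follows is electronic energy at B3LYP-D3(BJ)/def2-SVP in the gas phase wherever nothing else is named, with each barrier counted from the minimum at the reactant end of the path, and the charges are IAO charges and the bond orders are of Wiberg's kind, in the IAO basis.

Look at the two hydrogens near the start of the stretch, and at how each stands between its nitrogen and its new partner. In the calculation, 23% into the stretch of the path in which the bonds change, the electronic energy at B3LYP-D3(BJ)/def2-SVP in the gas phase stands at 57.0 kcal/mol above the minimum at the reactant end of the path; H5-H1 is 1.15 Å long (bond order 0.24), N1-H1 is 1.24 Å long (0.69), N5-H5 is 1.48 Å long (0.59).

Where does the top of the path lie? The calculation gives a 65.9 kcal/mol barrier in electronic energy above the minimum at the reactant end of the path at B3LYP-D3(BJ)/def2-SVP in the gas phase. On the same geometries it gives a 76.9 kcal/mol barrier in electronic energy above the minimum at the reactant end of the path at ωB97M-V/def2-TZVP//B3LYP-D3(BJ)/def2-SVP in the gas phase. On the height: the blind forecast of 72.0 kcal/mol for the barrier in electronic energy above the minimum at the reactant end of the path at B3LYP-D3(BJ)/def2-SVP in the gas phase came out 6.1 kcal/mol too high. On the place of the top: the blind forecast that the transition state would be late holds: judged by how far the bond changes have come, the transition state is late.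

Do the bonds change one by one? In the calculation, at the transition state, N1-H1 and H5-H1 are about equally far along. On the sequence: the blind forecast that N1-H1 would change before H5-H1 along the path stays open: the calculation does not settle it. On the number of stages: the forecast that the path would run in one stage holds: along the path the bonds change in one stage.

Finally, look at the product end, where the question is what remains between each hydrogen and its nitrogen and where the energy stands. According to the calculation, 96% into the stretch of the path in which the bonds change, the electronic energy at B3LYP-D3(BJ)/def2-SVP in the gas phase stands at 58.6 kcal/mol above the minimum at the reactant end of the path; H5-H1 is 0.81 Å long (bond order 0.90), N1-H1 is 1.95 Å long (0.09), N5-H5 is 2.25 Å long (0.05).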